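Bonds to make and break, labels from this drawing: `O=[S@@:4](c1ccncc1)[O:7][CH2:1][CH:3]=[CH2:2]>>O=[S@:4](c1ccncc1)([CH2:2][CH:3]=[CH2:1])=[O:7]`. The step drawn here, read from left to right, is a [2,3] rearrangement of an allyl sulfinate to an allyl sulfone. The new bond on the product side is C2-S4, and C1-O7 breaks. On the left stands the ester: S4 carries three groups, namely an unlabelled oxygen on a double bond, a pyridine ring joined through the ring carbon opposite the ring nitrogen, and O7 on a single bond. S4 is drawn with a defined configuration here. O7 holds the allyl chain through C1, a methylene carbon; C1 is tied to C3, a carbon with one hydrogen, and C3 carries C2, the terminal methylene end of the alkene. On the right stands the sulfone: S4 now carries four groups, the pyridine ring, the unlabelled oxygen, O7 and C2, and the plain structure bears no stereo mark at sulfur. O7-S4 rises to a double bond, and O7 has no carbon partner left. C2-C3 drops to a single bond, and C2 is now the methylene carbon tied to sulfur. C3-C1 rises to a double bond, and C1 is now the terminal methylene end of the alkene. A reaction energy is the difference between the reactant and the product, each at its lowest located minimum; all energies are electronic energies in the gas phase; only the level of the energy changes: the geometries are those of B3LYP-D3(BJ)/def2-SVP. From M06-2X/def2-TZVP to ωB97M-V/def2-TZVP this step's reaction energy goes from -8.6 kcal/mol to -10.7 kcal/mol: the reaction energy shifts by -2.1 kcal/mol. Within the class, over 97 counted steps, the median shift is -2.1 kcal/mol, with eight of ten between -2.4 kcal/mol and -1.8 kcal/mol; this step, one of those counted, lies inside that span. For a further step in this class, take 2.1 kcal/mol off the value at M06-2X/def2-TZVP, and the result estimates its reaction energy at ωB97M-V/def2-TZVP, with a margin of 0.3 kcal/mol (how far the span above reaches from its median); the margin tells how well the one level can stand in for the other in this class, not how accurate either is. On this step -8.6 kcal/mol less 2.1 kcal/mol gives -10.7 kcal/mol, which is the value computed at ωB97M-V/def2-TZVP to the tenth.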